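In `FC(F)(F)[c:2]1[n:4][n:9][n:1](-c2ccoc2)[n:5]1>>FC(F)(F)[C:2]#[N+:5][N-:1]c1ccoc1.[N:4]#[N:9]` the bonds that have to be broken are C2-N4 and N1-N9, and the drawing shows no bond between atoms that were unconnected in the reactant: every other change lies in the order of bonds already present. As drawn, from left to right, this step is a loss of dinitrogen from a 2,5-disubstituted tetrazole to a nitrile imine.

The reactant is one neutral molecule built on a five-membered ring of one carbon and four nitrogen atoms. Going round this ring, C2 is bonded to N4, N4 to N9, N9 to N1, N1 to N5, and N5 back to C2. C2 is the ring's one carbon atom and bears the trifluoromethyl group. N1 bears a furan ring: a second five-membered ring, of four carbon atoms and one oxygen, joined to the tetrazole through a carbon that has no bond to that oxygen. N4, N9 and N5 carry no substituent, and N5 stands between the two substituted ring atoms, bonded to both.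

C2-N4 and N1-N9 are the two ring bonds that tie the pair N4 and N9 to the rest of the molecule. With both broken, the tetrazole ring is lost and one molecule has become two. N4 and N9 form dinitrogen, with a triple bond between them and no other neighbour. The second product is an open chain of C2, N5 and N1. C2 now has a triple bond to N5 and keeps the trifluoromethyl group. N5 carries a formal positive charge and has two neighbours. N1 carries a formal negative charge and keeps the furan ring, and N5-N1 is drawn as a single bond between these two charged atoms. The trifluoromethyl group and the furan ring are drawn the same on both sides of the reaction.

In this class one molecule passes through the saddle point; level, geometries and harmonic frequencies: B3LYP-D3(BJ)/def2-SVP; an ideal gas, 298.15 K, 1 atm; barriers count from the reactant at its lowest located minimum. Added here are the changes in zero-point energy and thermal enthalpy and the entropy term, which is minus the temperature times the change in entropy. This reaction's barrier: 39.6 kcal/mol in electronic energy, 35.3 kcal/mol in free energy; the correction is -4.3 kcal/mol. The entropy term alone comes to -1.4 kcal/mol: a single molecule keeps its translation and nearly all its rotation on the way to the saddle point. Four in five of 197 counted reactions of the class show a correction from -5.0 kcal/mol to -4.1 kcal/mol, median -4.7 kcal/mol; here it lies inside that range. Among these reactions a correction of -4.7 kcal/mol brought the electronic barrier to the one in free energy, within a margin of 0.6 kcal/mol, in at least four cases in five. What the median correction gives here, 34.9 kcal/mol, misses the computed 35.3 kcal/mol by 0.4 kcal/mol: inside the margin.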